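`CC(C)(C#N)[S:9]C.C1CC1[C:1](=[O:7])[O:3][OH:4]`

Sulfur S9 of `CSC(C)(C)C#N` carries a methyl group and a carbon that bears two further methyl groups and a cyano group. In `[O:7]=[C:1]([O:3][OH:4])C1CC1` the carbonyl carbon C1 carries a cyclopropyl ring, is double-bonded to O7 and is singly bonded to O3, and the peroxide chain runs from O3 to O4, which holds H4. The reaction as drawn is `CC(C)(C#N)[S:9]C.C1CC1[C:1](=[O:7])[O:3][OH:4]>>CC(C)(C#N)[S@:9](C)=[O:4].C1CC1[C:1]([OH:7])=[O:3]`. As drawn, from left to right, this step is an oxidation of a sulfide or thiophene at sulfur by a peracid. The barrier is computed for the neutral sulfide and the neutral peracid in the gas phase, so it gives no rate, and this step alone does not show how a sulfide compares with its sulfoxide. S9-O4 and H4-O7 are the bonds that form; O4-H4 and O4-O3 are the bonds that break.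

From the structures one would expect S9 to attack O4 as a nucleophile and to push O4-O3 apart, while H4 would migrate from O4 to O7. The forecaster reasoned that the cyano group would make S9 a weaker nucleophile than the sulfur of a plain dialkyl sulfide. The forecaster reasoned that the carbon next to S9 would hinder the attack as well. The two effects should push the barrier above that of an unhindered dialkyl sulfide, and the cyclopropyl ring should leave the peroxide like that of a simple aliphatic peracid. The forecaster expected S9-O4 to change before H4-O7. It reasoned that H4 would stay on O4 at the saddle point and that it would complete its move to O7 only once O4 was attached to sulfur. The forecaster concluded that a later phase of proton relocation would make the path run in two stages through one transition state. The forecaster judged that the S9-O4 distance would still be long at the saddle point and that the peroxide would be only partly broken, and it concluded that the transition state would be central.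

Unless the sentence names something else, read every energy as electronic energy at B3LYP-D3(BJ)/def2-SVP in the gas phase and every barrier as measured from the complex of the two partners. By bond order is meant the Wiberg bond order in the IAO basis, by charge the IAO charge. Along S9-O4 and O4-O3, the point at 25% of the stretch of the path in which the bonds change has an electronic energy at B3LYP-D3(BJ)/def2-SVP in the gas phase of 12.8 kcal/mol above the complex of the two partners, with 2.33 Å for S9-O4 (bond order 0.25), 1.71 Å for H4-O7 (0.11), 1.00 Å for O4-H4 (0.74), 1.66 Å for O4-O3 (0.70).

Where does the transition state lie? 41% of the stretch of the path in which the bonds change lies before the transition state. The blind forecast that the transition state would be central does not hold: the four forming and breaking bonds have made 27% of their change in bond order at the transition state, on average: by that measure (under 40% early, over 60% late) it is early; where it lies on the way, in per cent of the stretch, is another measure. How high does it stand? The computed saddle point has a barrier that comes to 22.1 kcal/mol in electronic energy above the complex of the two partners at ωB97M-V/def2-TZVP//B3LYP-D3(BJ)/def2-SVP in the gas phase. The path itself carries a barrier that comes to 14.4 kcal/mol in electronic energy above the complex of the two partners at B3LYP-D3(BJ)/def2-SVP in the gas phase. The blind forecast of 14.0 kcal/mol for the barrier in electronic energy above the complex of the two partners at B3LYP-D3(BJ)/def2-SVP in the gas phase proved 0.4 kcal/mol too low, which counts as a hit.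

Do the bonds change together or one after the other? The blind forecast that S9-O4 would change before H4-O7 along the path holds: along the path H4-O7 lags behind S9-O4. On the shape of the path, the forecast that the path would run in two stages does not hold: along the path the bonds change in one stage. For the two bonds at H4, along the path H4-O7 and O4-H4 change together. Along the path O4-H4 lags behind O4-O3.

With an eye on O4-H4 and H4-O7, the point at 77% of the stretch of the path in which the bonds change has an electronic energy at B3LYP-D3(BJ)/def2-SVP in the gas phase of 5.2 kcal/mol above the complex of the two partners, with 1.78 Å for S9-O4 (bond order 0.86), 1.53 Å for H4-O7 (0.24), 1.08 Å for O4-H4 (0.61), 2.18 Å for O4-O3 (0.14). At 77% of that stretch the path is not yet at its end: the energy there lies 44.2 kcal/mol above the minimum at the product end of the path. The step comes out with a -39.0 kcal/mol reaction energy in electronic energy between the minima at the two ends of the path at B3LYP-D3(BJ)/def2-SVP in the gas phase. Oxidised sulfur needs a larger basis than def2-SVP. This step's reaction energy is better taken from ωB97M-V/def2-TZVP, which on the same geometries gives -49.0 kcal/mol.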